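Which bonds change in the step `O=[C:5]1[CH:7]=[C:2](c2ncco2)[C@@H:9]1Cl>>O=[C:5]=[CH:7]/[C:2](c1ncco1)=[CH:9]/Cl`, and how high is its barrier?

Start at the reactant. C9 carries the chlorine atom and one hydrogen, and it is bonded to C5 and C2. C5 is the carbonyl carbon, so the chlorine-bearing carbon stands right next to the carbonyl group. C2 carries the oxazole ring, attached through the ring carbon that lies between that ring's nitrogen and oxygen. C7 carries one hydrogen and has a single bond to C5 and a double bond to C2. Going round the bonds, C5, C7, C2 and C9 close a four-membered ring, so the reactant is a cyclobutenone. C9 is also the one stereocentre of the molecule as drawn.

Now the product. The same atoms are present, so the step is the isomerisation of one molecule. The four carbons now make an open chain, running C5, C7, C2, C9. C5 keeps its oxygen and has a double bond to C7 as well, which gives a ketene end. C9 still carries the chlorine atom and its hydrogen, and C2 still carries the oxazole ring, which the step leaves as drawn.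

Setting the two drawings side by side gives the bond changes. C5-C9 breaks, and it is the one bond lost. C5-C7 rises to a double bond. C2-C9 rises to a double bond. C7-C2 drops to a single bond. In curved arrows, the pair of C5-C9 moves in between C2 and C9, and the pi pair of C7-C2 moves in between C7 and C5. All four changes belong to the same step.

What remains is the height of the barrier for this step.

Each number in a solvent rests on single points at the gas-phase geometries, in electronic energy at B3LYP-D3(BJ)/def2-SVP, and is set against the gas phase; the barrier is counted from the minimum at the reactant end of the path; up to 0.5 kcal/mol counts as about the same.

The calculation finds a barrier of 22.6 kcal/mol in the gas phase.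

In acetonitrile the conductor-like model raises the barrier by 1.7 kcal/mol and SMD raises it by 2.3 kcal/mol.

In toluene the conductor-like model raises the barrier by 1.0 kcal/mol and SMD raises it by 1.6 kcal/mol.

Acetonitrile leaves the barrier 0.7 kcal/mol above where toluene leaves it, both in the conductor-like model.

The charges are IAO charges.

The labelled atoms are the ring carbons C5, C7, C2 and C9 of the reactant as drawn, and at them C5-C9 breaks, C5-C7 rises to a double bond, C2-C9 rises to a double bond and C7-C2 drops to a single bond.

The labelled atoms bear 0.19 e more charge, whatever its sign, at the transition state than at the reactant end of the path.

Of every 100 steps computed alike whose labelled atoms bear over 0.10 e more charge, signs aside, at the transition state, acetonitrile in the conductor-like model lowers the barrier in 64, leaves it about the same in 20 and raises it in 16: this step is one of the 16 with the higher barrier; in SMD acetonitrile raises this step's barrier.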